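`CCC(=O)N1CC[C:7](=[O+:4][O-:8])[CH2:2]C1`

H2-O8 has to form and H2-C2 has to break, and these are the two bonds that the drawn reaction makes and unmakes: `CCC(=O)N1CC[C:7](=[O+:4][O-:8])[CH2:2]C1>>CCC(=O)N1CC[C:7]([O:4][OH:8])=[CH:2]C1`.

As drawn, from left to right, this step is a 1,4-shift of a hydrogen from the syn alkyl group of a carbonyl oxide to its end oxygen.

Start with the left side. The molecule has a six-membered ring with one nitrogen in it, and that nitrogen carries a propanoyl group. Across the ring from the nitrogen stands C7, doubly bonded to O4, and O4 is singly bonded to O8. O4 bears the positive formal charge and O8 the negative one. C2 is a ring carbon joined directly to C7, and H2 is one of its two hydrogens. The route from C2 to O8 through the drawing runs over C7 and O4.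

Now the right side. The former H2 stands on O8, O8 stays joined to O4, and O4 stays joined to C7, which leaves a hydroperoxy group on the ring. C2-C7 rises to a double bond and C7-O4 drops to a single bond. C2 has given up a hydrogen, O8 has taken one, and both formal charges are gone. As drawn, the nitrogen and its propanoyl group keep all their bonds, and the ring stays closed.

Two conventions apply to every number that comes. Unless something else is named, barriers are counted from the minimum at the reactant end of the path and given in electronic energy, in the gas phase, at B3LYP-D3(BJ)/def2-SVP. Bond orders are Wiberg bond orders in the IAO basis and charges are IAO charges. The path has a single stage.

How do H2, C2 and O8 stand to one another on the way up? The point at 25% of the stretch of the path in which the bonds change has an electronic energy at B3LYP-D3(BJ)/def2-SVP in the gas phase of 10.0 kcal/mol above the minimum at the reactant end of the path, with 1.68 Å for H2-O8 (bond order 0.14), 1.16 Å for H2-C2 (0.76).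

Where does the transition state lie? The transition state is reached at 41% of the stretch of the path in which the bonds change.

How much of the change in bond order have H2-O8 and H2-C2 made at that place? The two forming and breaking bonds have made 42% of their change in bond order at the transition state, on average: by that measure (under 40% early, over 60% late) it is central; where it lies on the way, in per cent of the stretch, is another measure.

How high is the transition state? The calculation gives a barrier of 15.2 kcal/mol at B3LYP-D3(BJ)/def2-SVP in the gas phase, in electronic energy, above the minimum at the reactant end of the path. Beside it stands a barrier of 14.5 kcal/mol at ωB97M-V/def2-TZVP//B3LYP-D3(BJ)/def2-SVP in the gas phase, in electronic energy, above the minimum at the reactant end of the path.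

Where does H2 stand on the far side of the transition state? The point at 96% of the stretch of the path in which the bonds change has an electronic energy at B3LYP-D3(BJ)/def2-SVP in the gas phase of 10.1 kcal/mol below the minimum at the reactant end of the path, with 0.98 Å for H2-O8 (bond order 0.80), 2.01 Å for H2-C2 (0.05).

The point at 96% of that stretch is not the path's end: its energy stands 8.5 kcal/mol above the minimum at the product end of the path. The step as a whole carries a -18.6 kcal/mol reaction energy at B3LYP-D3(BJ)/def2-SVP in the gas phase, in electronic energy, between the minima at the two ends of the path.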